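`O=C(c1ccc([C:4]#[N+:8][S-:2])cc1)C(F)(F)F.C[CH:6]=[CH2:5]`

C4-C6 and S2-C5 are the two bonds to be made in `O=C(c1ccc([C:4]#[N+:8][S-:2])cc1)C(F)(F)F.C[CH:6]=[CH2:5]>>C[C@H:6]1[C:4](c2ccc(C(=O)C(F)(F)F)cc2)=[N:8][S:2][CH2:5]1`. No bond breaks outright. C6-C5 drops to a single bond, and C4-N8, drawn triple on the left, is drawn double on the right. The drawn product holds a five-membered ring with one sulfur and one nitrogen in it. As drawn, from left to right, this step is a 1,3-dipolar cycloaddition of a nitrile sulfide to an alkene.

How high is the barrier to the saddle point? That saddle point and the minima on both sides were optimised at B3LYP-D3(BJ)/def2-SVP, and every other level here is a single point on those geometries. The level is B3LYP-D3(BJ)/def2-SVP in the gas phase and the energies are given in electronic energy, unless something else is named; a barrier is counted from the separated molecules. For the optimised saddle point, the calculation finds a 5.7 kcal/mol barrier in electronic energy above the separated molecules at B3LYP-D3(BJ)/def2-SVP in the gas phase.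

What does each of the other levels give for this saddle point? With the basis set kept, single points on those geometries yield a 14.3 kcal/mol barrier in electronic energy above the separated molecules at B3LYP/def2-SVP//B3LYP-D3(BJ)/def2-SVP in the gas phase. With the basis set changed, single points on the same geometries yield a 5.3 kcal/mol barrier in electronic energy above the separated molecules at B3LYP-D3(BJ)/6-31G(d)//B3LYP-D3(BJ)/def2-SVP in the gas phase. Two further levels bring in other functionals, and the next of them yields a 9.9 kcal/mol barrier in electronic energy above the separated molecules at M06-2X/6-311+G(d,p)//B3LYP-D3(BJ)/def2-SVP in the gas phase. The remaining one yields a 9.8 kcal/mol barrier in electronic energy above the separated molecules at ωB97M-V/def2-TZVP//B3LYP-D3(BJ)/def2-SVP in the gas phase.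

What happens at the product end of the step? The geometry's own level gives a reaction energy in electronic energy between the separate, relaxed molecules of the two sides at B3LYP-D3(BJ)/def2-SVP in the gas phase that comes to -45.3 kcal/mol. The single points, in the order used for the barriers, give a reaction energy in electronic energy between the separate, relaxed molecules of the two sides at B3LYP/def2-SVP//B3LYP-D3(BJ)/def2-SVP in the gas phase that comes to -36.4 kcal/mol, and then a reaction energy in electronic energy between the separate, relaxed molecules of the two sides at B3LYP-D3(BJ)/6-31G(d)//B3LYP-D3(BJ)/def2-SVP in the gas phase that comes to -46.9 kcal/mol. Next comes a reaction energy in electronic energy between the separate, relaxed molecules of the two sides at M06-2X/6-311+G(d,p)//B3LYP-D3(BJ)/def2-SVP in the gas phase that comes to -50.0 kcal/mol. The series closes with a reaction energy in electronic energy between the separate, relaxed molecules of the two sides at ωB97M-V/def2-TZVP//B3LYP-D3(BJ)/def2-SVP in the gas phase that comes to -54.0 kcal/mol.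

How far does each barrier stand from the one at the geometry's own level? Taking the levels in the same order, in electronic energy in the gas phase, the change from B3LYP-D3(BJ)/def2-SVP to B3LYP/def2-SVP//B3LYP-D3(BJ)/def2-SVP raises the barrier, counted from the separated molecules, by 8.6 kcal/mol. Next, in electronic energy in the gas phase, the change from B3LYP-D3(BJ)/def2-SVP to B3LYP-D3(BJ)/6-31G(d)//B3LYP-D3(BJ)/def2-SVP moves the barrier, counted from the separated molecules, by 0.4 kcal/mol, which counts as about the same. Then, in electronic energy in the gas phase, the change from B3LYP-D3(BJ)/def2-SVP to M06-2X/6-311+G(d,p)//B3LYP-D3(BJ)/def2-SVP raises the barrier, counted from the separated molecules, by 4.2 kcal/mol. And finally, in electronic energy in the gas phase, the change from B3LYP-D3(BJ)/def2-SVP to ωB97M-V/def2-TZVP//B3LYP-D3(BJ)/def2-SVP raises the barrier, counted from the separated molecules, by 4.1 kcal/mol.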